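The ring of atoms where the bonds change is my starting point. I write the reaction down: `CS(=O)(=O)[N:5]=[N+:4]=[N-:2].CO/[CH:1]=[CH:8]\C>>CO[C@@H:1]1[N:5](S(C)(=O)=O)[N:4]=[N:2][C@@H:8]1C`. Five atoms stand in that ring: N5, N4 and N2 from the azide, C1 and C8 from the alkene. C1 carries the methoxy group and C8 the methyl group. N5 carries the sulfonyl group.

As drawn, from left to right, this step is a 1,3-dipolar cycloaddition of an azide to an alkene.

I read the bonds off the drawing. N5-C1 forms, and N2-C8 closes the ring in the same step. C1-C8 drops to a single bond, and so does N5-N4.

Now the open questions. How high is the barrier of this one saddle point? What does each kind of energy make of it? From where do I count?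

I need a convention before any number. What follows is electronic energy at ωB97M-V/def2-TZVP on geometries from B3LYP-D3(BJ)/def2-SVP in the gas phase, with each barrier counted from the separated molecules, wherever nothing else is named.

I start with a barrier of 13.1 kcal/mol above the separated molecules, in electronic energy at ωB97M-V/def2-TZVP//B3LYP-D3(BJ)/def2-SVP in the gas phase.

Zero-point energy is the next kind. With it the step has a barrier of 14.6 kcal/mol above the separated molecules, in electronic energy with zero-point energy at ωB97M-V/def2-TZVP//B3LYP-D3(BJ)/def2-SVP in the gas phase.

The enthalpy of activation is the enthalpy of the saddle point minus the enthalpy of the starting point. The calculation places the step at a barrier of 13.9 kcal/mol above the separated molecules, in enthalpy at ωB97M-V/def2-TZVP//B3LYP-D3(BJ)/def2-SVP in the gas phase. At B3LYP-D3(BJ)/def2-SVP in the gas phase, enthalpy in place of electronic energy moves the barrier, counted from the separated molecules, by 0.8 kcal/mol: the two values count as about the same.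

I move on to free energy. Here the step has a barrier of 28.4 kcal/mol above the separated molecules, in free energy (harmonic, 1 atm) at ωB97M-V/def2-TZVP//B3LYP-D3(BJ)/def2-SVP in the gas phase.

Now the treatment of the low modes. I write down a barrier of 28.6 kcal/mol above the separated molecules, in free energy (low modes after Grimme, 1 atm) at ωB97M-V/def2-TZVP//B3LYP-D3(BJ)/def2-SVP in the gas phase.

Then the standard state changes, for each treatment in turn. I note a barrier of 26.5 kcal/mol above the separated molecules, in free energy (harmonic, 1 M) at ωB97M-V/def2-TZVP//B3LYP-D3(BJ)/def2-SVP in the gas phase. Beside it stands a barrier of 26.7 kcal/mol above the separated molecules, in free energy (low modes after Grimme, 1 M) at ωB97M-V/def2-TZVP//B3LYP-D3(BJ)/def2-SVP in the gas phase.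

That settles the kinds. Now the zero. Two partners offer two starting points: the separated molecules, and the complex that they form. Everything so far counts from the separated molecules. I move to the complex. The same saddle point then has a barrier of 19.3 kcal/mol above the complex of the two partners, in electronic energy at ωB97M-V/def2-TZVP//B3LYP-D3(BJ)/def2-SVP in the gas phase. In free energy I find a barrier of 22.1 kcal/mol above the complex of the two partners, in free energy (harmonic, 1 atm) at ωB97M-V/def2-TZVP//B3LYP-D3(BJ)/def2-SVP in the gas phase.

How far apart do the two zeros lie? Counted from the complex of the two partners the barrier in electronic energy at B3LYP-D3(BJ)/def2-SVP in the gas phase is 9.8 kcal/mol higher than counted from the separated molecules. The depth of the complex is no sharp number here: in a double-zeta basis close partners borrow each other's basis functions, and that lowers both the complex and the transition state by a few kcal/mol against the separated molecules.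

Where does the step lead? The path ends at `CO[C@H]1[C@@H](C)N=NN1S(C)(=O)=O`.

I find a -22.2 kcal/mol reaction energy between the minima at the two ends of the path, in electronic energy at B3LYP-D3(BJ)/def2-SVP in the gas phase.

I get a -28.1 kcal/mol reaction energy between the minima at the two ends of the path, in electronic energy at ωB97M-V/def2-TZVP//B3LYP-D3(BJ)/def2-SVP in the gas phase.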